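Student: If I swap the cyano group on the diene for a methyl group, what does that do to the barrier of the cycloaddition with acetaldehyde?

Tutor: Start with the drawings. The cyano member is `N#C[C:3]1=[CH:9][CH:6]=[CH:8]C1.C[CH:7]=[O:5]>>C[C@H:7]1[C@@H:8]2C[C@@:3](C#N)([CH:9]=[CH:6]2)[O:5]1`, and the methyl member is `C[C:3]1=[CH:9][CH:6]=[CH:8]C1.C[CH:7]=[O:5]>>C[C@@:3]12C[C@@H:8]([CH:6]=[CH:9]1)[C@@H:7](C)[O:5]2`. In each, a five-membered ring with two double bonds meets the carbonyl group of `C[CH:7]=[O:5]`. Two new bonds are drawn: C8-C7 forms between carbon atoms, and C3-O5 forms between a ring carbon and the oxygen. The group that varies sits directly on C3, an atom that gains a bond. Everything else in the two drawings is alike.

From the structures alone, the forecaster reasoned that the carbonyl partner would want a diene with plenty of electron density. It reasoned that C3 would carry positive character while waiting for the oxygen. A methyl group was expected to feed density into the ring and to steady that positive character. A cyano group was expected to pull density out of the ring and to unsettle C3. The forecaster expected the methyl member to have the lower barrier, with a gap of a few units of energy.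

A word on conventions before any energy: unless something else is named, an energy here is an electronic energy at ωB97M-V/def2-TZVP on geometries from B3LYP-D3(BJ)/def2-SVP in the gas phase, and a barrier is counted from the separated molecules. On the ranking, the blind forecast that the methyl member would have the lower barrier holds: the barrier in electronic energy above the separated molecules at ωB97M-V/def2-TZVP//B3LYP-D3(BJ)/def2-SVP in the gas phase for the methyl member, 18.3 kcal/mol, is lower than that for the cyano member, 25.2 kcal/mol. Stated as one difference, the barrier in electronic energy above the separated molecules at ωB97M-V/def2-TZVP//B3LYP-D3(BJ)/def2-SVP in the gas phase of the cyano member lies 6.9 kcal/mol above that of the methyl member. For the size of that difference, the blind forecast of 3.0 kcal/mol for the gap by which the methyl member would lie below the other, both barriers taken in electronic energy above the separated molecules at ωB97M-V/def2-TZVP//B3LYP-D3(BJ)/def2-SVP in the gas phase, came out 3.9 kcal/mol too small.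

Now look at each transition state, whose reacting atoms form a ring of six atoms, endo in both members. For what comes next, by bond order is meant the Wiberg bond order in the IAO basis, by charge the IAO charge, at B3LYP-D3(BJ)/def2-SVP. Take the two new bonds in turn. In the calculation, C8-C7 is further along than C3-O5 at the transition state of the cyano member. Likewise, at the transition state of the methyl member, C3-O5 is less advanced than C8-C7. As to the place on the path, the transition state is central in both members. The varied group stands on C3. The optimised structures show that the charge on C3 at the transition state of the methyl member, 0.17 e, is more positive than that at the transition state of the cyano member, 0.09 e. Its bonding partner is O5, and here the charge on O5 at the transition state of the methyl member, -0.49 e, is more negative than that at the transition state of the cyano member, -0.46 e. Beyond these two atoms, the two members are about the same in the mean share of their change in bond order that the two forming bonds have made, the charge on C8, the charge on C7 and the synchronicity, all at the transition state. Where the step ends is the next question: the reaction energy in electronic energy between the separate, relaxed molecules of the two sides at ωB97M-V/def2-TZVP//B3LYP-D3(BJ)/def2-SVP in the gas phase for the cyano member, -6.0 kcal/mol, is higher than that for the methyl member, -13.0 kcal/mol. Finally, with the energies taken from the method that also supplied the geometries, the barrier in electronic energy above the separated molecules at B3LYP-D3(BJ)/def2-SVP in the gas phase for the cyano member, 22.3 kcal/mol, is higher than that for the methyl member, 15.0 kcal/mol.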